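What has to be made and broken to get from left to right in `C/[N:1]=[N+:3](\C)[N-:7]C(=O)C(F)(F)F.COC(=O)[CH:9]=[CH2:2]>>COC(=O)[C@H:9]1[N:7](C(=O)C(F)(F)F)[N:3](C)[N:1](C)[CH2:2]1`, and what sits on the atoms involved?

Two bonds have to be made, N1-C2 and N7-C9. Nothing has to break outright: N1-N3 drops to a single bond, and C2-C9 drops to a single bond. As drawn, from left to right, this step is a 1,3-dipolar cycloaddition of an azimine to an alkene.

Start on the left with the azimine `C/[N:1]=[N+:3](\C)[N-:7]C(=O)C(F)(F)F`. Its three nitrogens form a chain, N1, N3, N7. N1 carries a methyl group and is drawn with a double bond to N3. N3 is the middle atom, with a methyl group of its own and the formal positive charge. N7 is the end atom with the formal negative charge, and it bears a trifluoroacetyl group through that group's carbonyl carbon.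

The partner is methyl acrylate, `[CH2:2]=[CH:9]C(=O)OC`. Its double bond runs between C2, a methylene end, and C9, which carries one hydrogen and the methyl ester group.

On the right stands one molecule, `COC(=O)[C@@H:9]1[CH2:2][N:1](C)[N:3](C)[N:7]1C(=O)C(F)(F)F`, a saturated five-membered ring of three nitrogens and two carbons. N3 and N7 are now drawn neutral. The acylated nitrogen N7 is bonded to C9, the ring carbon with the ester group, so these two groups stand on neighbouring ring atoms. The methylene carbon C2 is bonded to N1, which bears its methyl group. C9 is a stereocentre, drawn with one configuration.

Both levels are run on one set of geometries, from B3LYP-D3(BJ)/def2-SVP; electronic energies in the gas phase are used throughout; a reaction energy is the difference between the separate, relaxed molecules of the two sides. The reaction energy of this step is -45.6 kcal/mol at M06-2X/def2-TZVP, -47.7 kcal/mol at ωB97M-V/def2-TZVP; that is a shift of -2.1 kcal/mol. Among the 232 steps counted for this class, the shift has its median at -2.1 kcal/mol; -2.6 kcal/mol to -1.2 kcal/mol holds eight of ten; among those counted, this step lies inside that span. For a further step in this class, the estimate of the reaction energy at ωB97M-V/def2-TZVP is the value at M06-2X/def2-TZVP less 2.1 kcal/mol, allowing 0.9 kcal/mol, that span's farthest reach from its median; the margin tells how well the one level can stand in for the other in this class, not how accurate either is. On this step -45.6 kcal/mol less 2.1 kcal/mol gives -47.7 kcal/mol, which is the value computed at ωB97M-V/def2-TZVP to the tenth.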